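`C[c:11]1[n:9][n:2][cH:10][n:6][n:8]1.CC[C:5]#[C:1]C>>CC[C:5]1=[C:1](C)[C@@:11]2(C)[N:9]=[N:2][C@@H:10]1[N:6]=[N:8]2`

`C[c:11]1[n:9][n:2][cH:10][n:6][n:8]1.C[C:1]#[C:5]CO>>C[C@:11]12[N:9]=[N:2][C@H:10]([N:6]=[N:8]1)[C:5](CO)=[C:1]2C`

The two reactions shown share their class: either one, taken from left to right as drawn, is a Diels-Alder reaction of an azine with an alkyne.

Same in both: the azine on the left-hand side. It is a six-membered ring with four nitrogens and two carbons. Its ring atoms in order are C11, N9, N2, C10, N6, N8; C11 carries a methyl group, C10 a hydrogen. Its partner on the left is an alkyne with the triple bond C1-C5 and a methyl group on C1, in the ethyl member and the hydroxymethyl member alike. The right-hand side of each reaction is one bicyclic molecule with bridgeheads C11 and C10, joined by three two-atom bridges: N9-N2, N8-N6 and C1-C5.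

Bond changes, the same for both members: C11-C1 forms and C10-C5 forms. No drawn bond is lost. C1-C5 drops from a triple to a double bond. N9-N2 and N8-N6 gain double-bond character, while C11-N9, C11-N8, N2-C10 and N6-C10 drop to single bonds.

The group that changes is the one on C5: ethyl in the ethyl member, hydroxymethyl in the hydroxymethyl member. On both sides of each reaction it sits directly on C5, an atom whose bonds change. Its carbon on C5 is a methylene in both; the end beyond that is a methyl group in the ethyl member and a hydroxyl group in the hydroxymethyl member.

What is compared throughout is the electronic reaction energy at B3LYP-D3(BJ)/def2-SVP; reaction energies are ranked with their signs, the more negative being the lower, and not ranked at 1.0 kcal/mol or less apart; either member's reaction energy is a difference between the separate, relaxed molecules of the two sides: right-hand side less left-hand side; the same structures, those optimised in the gas phase, are used in both media.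

In the gas phase, -37.5 kcal/mol is computed as the reaction energy of the ethyl member, -39.7 kcal/mol as that of the hydroxymethyl member: the hydroxymethyl member is lower in reaction energy by 2.2 kcal/mol.

In a conductor-like polarizable continuum model of toluene the ethyl member shows a reaction energy of -35.9 kcal/mol, the hydroxymethyl member one of -38.0 kcal/mol; the difference comes to 2.1 kcal/mol, and the lower value belongs to the hydroxymethyl member.

Subtracting the ethyl member's reaction energy from the hydroxymethyl member's gives the energy of a formal exchange: the hydroxymethyl member's reaction forwards, the ethyl member's backwards.

From the gas phase to the conductor-like model of toluene, +1.6 kcal/mol is the shift of the ethyl member's reaction energy and +1.7 kcal/mol that of the hydroxymethyl member's: the difference goes from -2.2 kcal/mol to -2.1 kcal/mol, a change of 0.1 kcal/mol.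

For 100 counted pairs from 84 reactions of the class, the median shift of a reaction energy is 1.9 kcal/mol in size, the median change of a difference 0.2 kcal/mol; eight in ten differences change by 0.4 kcal/mol or less; ranking is possible in the gas phase for 82 pairs: in the conductor-like model of toluene the ranking comes out the same in 78, opposite in none, too close to call in 4; the pairs counted for the class include this pair.

For a pair of the class that was not counted, the difference in the gas phase serves as the estimate in the conductor-like model of toluene, to within 0.4 kcal/mol eight times out of ten; the ranking is kept in 78 of 82 ranked pairs; a difference changes by 0.2 kcal/mol in the median, a reaction energy on its own shifts by 1.9 kcal/mol: at least twice as much; whether the continuum model is right in itself, these counts do not say.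

This pair's own difference changes by 0.1 kcal/mol between the two settings, within the rule's 0.4 kcal/mol; in the gas phase as in the conductor-like model of toluene, the lower reaction energy belongs to the hydroxymethyl member.

How often such an estimate holds was counted on some computed cases of the class; for further cases it may hold less often.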